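`N(c1nn[nH]n1)C(=O)c1cc(c[c:6]c1OC[CH:2]=[CH2:5])S(=O)(N(C)C)=O`

Two bonds concern you in this step, C2-C6 and C5-C2: `N(c1nn[nH]n1)C(=O)c1cc(c[c:6]c1OC[CH:2]=[CH2:5])S(=O)(N(C)C)=O>>C1Oc2[c:6](cc(S(=O)(=O)N(C)C)cc2C(=O)Nc2n[nH]nn2)[C@@H:2]1[CH2:5]`. What has to change? C2-C6 forms, and C5-C2 becomes a single bond. No bond breaks in the drawing. In kind, the step is a five-membered ring closure by an aryl radical on an allyl group.

Now, what sits on the reacting atoms? C6 is the ring carbon drawn as the radical centre. One neighbour of C6 is the ring carbon that carries the ether oxygen, and the other carries only hydrogen. The sulfonamide and the tetrazolyl amide stand elsewhere on the benzene ring, on neither C6 nor its neighbours. C2 is the inner carbon of the allyl group, double-bonded to the terminal methylene C5 and singly bonded to the methylene next to the ether oxygen. In the product, C2 lies in the new ring, and C5 is a methylene carbon outside it, bearing the unpaired electron.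

So, at the saddle point, how close are C2 and C6, and how long is C5-C2? The calculation places C2-C6 at 2.34 Å at the saddle point, with a C5-C2 distance of 1.34 Å at the saddle. Now compare C5-C2 at 1.32 Å at the reactant end. And the finished ring? The optimised structure has a C2-C6 separation of 1.52 Å at the end of the path, with C5-C2 at 1.48 Å in the path's last minimum.

How large is the barrier? For the energies, note that barriers start from the starting minimum, as gas-phase electronic energy. Behind the energies and structures stands a neural network potential, OrbMol v2. This step has a 2.1 kcal/mol barrier. And where does the step finish? The computation yields a -35.8 kcal/mol reaction energy, from start to end of the path. The path started from a single starting conformer. The potential imitates ωB97M-V in def2-TZVPD.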